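What does this step demand of each bond that changes: `O=C1C=C[C@@]2(C[C@H]([OH:3])[C@H](c3ccccc3)O2)O1.Cn1cc[n+:6]([C:9](C)=O)c1.CC(=O)[O-:1]>>C[C:9](=O)[O:3][C@H]1C[C@@]2(C=CC(=O)O2)O[C@H]1c1ccccc1.CC(=O)[OH:1].Cn1cc[n:6]c1`? The step is an acyl transfer from an acyl imidazolium ion to an alcohol, with a carboxylate taking the proton.

A sceptic reads the drawing before trusting any number. In the substrate, `O=C1C=C[C@@]2(C[C@H]([OH:3])[C@H](c3ccccc3)O2)O1`, O3 carries H3 as a hydroxyl group on a five-membered ring, and the neighbouring ring carbon bears the phenyl group. That ring shares one carbon with a second five-membered ring, which holds the ester group. In the acetyl methylimidazolium, `C[C:9](=O)[n+:6]1ccn(C)c1`, C9 is the carbonyl carbon, bonded to N6 of the positively charged ring. O1 belongs to the acetate, `CC(=O)[O-:1]`, which bears the negative charge. Between the two sides of the drawing, O3-C9 forms, H3-O1 forms, C9-N6 breaks and O3-H3 breaks.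

The drawing leaves one thing open. What do these four bonds look like at the saddle point? The saddle point shows 1.95 Å for O3-C9 and 1.16 Å for H3-O1 and 1.52 Å for C9-N6 and 1.27 Å for O3-H3. These lengths need a yardstick. For the bonds present in the reactant, the comparison is C9-N6 measuring 1.45 Å in the path's first minimum and O3-H3 measuring 0.99 Å at the reactant end. For the new bonds, it is O3-C9 measuring 1.37 Å in the path's last minimum and H3-O1 measuring 0.98 Å at the path's end.

Can distances alone say how much bonding each pair of atoms shares? A second measure is needed, and here the bond orders are Wiberg's, from GFN2-xTB. Does H3 belong to O3 or to O1 in this picture? The two bonds to H3 show O3-H3 with a bond order of 0.32 at the saddle point and H3-O1 with a bond order of 0.50. And what holds C9, the incoming oxygen or the ring nitrogen? At that carbon the saddle point has O3-C9 with a bond order of 0.32 and C9-N6 with a bond order of 0.82.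

Structure comes first, but it does not say what this arrangement costs. How high does the saddle point stand? Both geometries and energies are those of the neural network potential OrbMol v2. The potential was fitted to ωB97M-V/def2-TZVPD. A small network taught on like steps at the potential's target DFT level adjusted the electronic energies and left the geometries unchanged. One caution belongs with the energies: gas-phase electronic energy is meant, counted from the reactant-side minimum; at the reactant end the molecules lie together as a single complex. This step carries a barrier that comes to 11.6 kcal/mol. A single arrangement and conformer of the partners was followed, and a lower one is not ruled out.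

One question remains: where does the right side of the drawing stand in energy? The calculation finds a -14.0 kcal/mol reaction energy, between the path's two minima, with the products together as one complex. Electronic energies include no zero-point energy, while a hydrogen moves in this step. The path ends with the imidazole off the carbon, and a shallow adduct in between cannot be ruled out at the reference level.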